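`O=[c:9]1[o:6][c:3](-c2ccc(Cl)cc2)[n:7][s:8]1>>O=[C:9]=[O:6].Clc1ccc([C:3]#[N+:7][S-:8])cc1`

`CCC[c:3]1[n:7][s:8][c:9](=O)[o:6]1>>CCC[C:3]#[N+:7][S-:8].O=[C:9]=[O:6]`

As drawn, from left to right, either reaction is a loss of carbon dioxide from a 1,3,4-oxathiazol-2-one to a nitrile sulfide.

One change separates the two structures: the group on C3. In the 4-chlorophenyl member C3 carries a benzene ring with a chlorine atom para to the point of attachment; in the propyl member it carries a straight three-carbon chain, bonded through its methylene end. The rest of the drawing is identical. Each reactant is a five-membered ring holding one oxygen, one sulfur, one nitrogen and two carbons. Going round it: C3 is bonded to O6 and N7, N7 to S8, S8 to C9, and C9 back to O6, and C9 also carries a carbonyl oxygen outside the ring. Note for both members: C3-O6 breaks and S8-C9 breaks, and no bond forms. The ring comes apart into two fragments. C9, O6 and the carbonyl oxygen leave as carbon dioxide, with C9-O6 drawn as a double bond there. C3, N7 and S8 stay joined as the nitrile sulfide, drawn with a C3-N7 triple bond, a positive charge on N7 and a negative charge on S8. So the changed group sits directly on a reacting atom: C3 gives up its bond to O6 and keeps the group in the nitrile sulfide.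

Two barriers that lie 1.0 kcal/mol or less apart count as too close to call; electronic energy and the level B3LYP-D3(BJ)/def2-SVP hold for every barrier here; both media are asked on one set of geometries, optimised in the gas phase; for either member a barrier is the height above the reactant at its lowest located minimum. In the gas phase the calculation gives 34.2 kcal/mol for the 4-chlorophenyl member and 32.3 kcal/mol for the propyl member; the propyl member's is the lower by 1.9 kcal/mol. The 4-chlorophenyl member comes to a barrier of 33.7 kcal/mol in a conductor-like polarizable continuum model of toluene, the propyl member to one of 31.2 kcal/mol: the propyl member has the lower one, by 2.5 kcal/mol. Between the gas phase and the conductor-like model of toluene the two barriers move by -0.5 kcal/mol (the 4-chlorophenyl member) and -1.1 kcal/mol (the propyl member); with its sign, as the propyl member's barrier less the 4-chlorophenyl member's, the gap reads -1.9 kcal/mol and then -2.5 kcal/mol: a move of 0.6 kcal/mol. Taking the counted pairs of the class together, 189 pairs of 157 reactions, 0.5 kcal/mol is the median size of a barrier's move and 0.3 kcal/mol that of a gap's; eight of ten gaps move by 0.6 kcal/mol or less; of the 73 pairs whose gap is called in the gas phase, the order is kept in the conductor-like model of toluene by 63, turned round by none and too close to call for 10; this pair is one of those counted. With a further pair of the class in view, the estimate of the gap in the conductor-like model of toluene is the gap in the gas phase, to within 0.6 kcal/mol in eight cases of ten; a single barrier moves further, though by less than twice as much: 0.5 kcal/mol in the median against 0.3 kcal/mol; none of these numbers says how accurate the continuum model is. This pair's own move of the gap, 0.6 kcal/mol, lies within the 0.6 kcal/mol of eight in ten; the pair's order holds: the propyl member has the lower barrier in the gas phase and in the conductor-like model of toluene.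

How often such an estimate holds was counted on some computed cases of the class; for further cases it may hold less often.

The gas-phase barriers are better taken from ωB97M-V/def2-TZVP, which on the same geometries gives 42.0 kcal/mol for the 4-chlorophenyl member and 38.7 kcal/mol for the propyl member.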